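The groups on the reacting atoms are the thing to read off this scheme: `C=C[C:4]#[N+:5][O-:1].COC[C:9](C)=[S:2]>>C=C[C:4]1=[N:5][O:1][C@:9](C)(COC)[S:2]1`. As drawn, from left to right, this step is a 1,3-dipolar cycloaddition of a nitrile oxide to a thiocarbonyl group. The nitrile oxide `C=C[C:4]#[N+:5][O-:1]` carries a vinyl group on C4, and a carbon-carbon double bond stands directly next to that reacting carbon. C4 is triply bonded to N5, which is drawn with a positive charge, and O1 sits on N5 with a negative charge. In the thiocarbonyl partner `COC[C:9](C)=[S:2]`, C9 is double-bonded to S2 and carries a methyl group and a methoxymethyl group, whose ether oxygen stands one methylene away from C9. C9 bears no hydrogen. The product side is one molecule, `C=C[C:4]1=[N:5][O:1][C@:9](C)(COC)[S:2]1`, and every atom of both reactants ends up in it. It is a five-membered ring of C4, N5, O1, C9 and S2, in that order, with no formal charges. Two bonds form: C4-S2 joins the nitrile oxide carbon to sulfur, and O1-C9 joins its oxygen to the thiocarbonyl carbon. C4-N5 drops to a double bond, and S2-C9 drops to a single bond. C9 ends up with four different groups, methyl, methoxymethyl, O1 and S2, and the product is drawn with one configuration there. All energies are electronic energies in the gas phase; both levels are run on one set of geometries, from B3LYP-D3(BJ)/def2-SVP; by reaction energy is meant the difference between the separate, relaxed molecules of the two sides. For this step the calculation gives a reaction energy of -42.1 kcal/mol at B3LYP-D3(BJ)/def2-SVP and of -39.5 kcal/mol at B3LYP-D3(BJ)/def2-TZVP: the reaction energy shifts by +2.6 kcal/mol. In this class, with 71 steps counted, the shift has a median of +2.3 kcal/mol, eight of ten from +1.0 kcal/mol to +3.2 kcal/mol; this step, one of those counted, lies inside that span. For a further step in this class, add 2.3 kcal/mol to the value at B3LYP-D3(BJ)/def2-SVP, and the result estimates its reaction energy at B3LYP-D3(BJ)/def2-TZVP, usually to within 1.3 kcal/mol (how far the span above reaches from its median); it is the shift's spread that the margin measures: how near either level comes to the true value is another matter. Applied to this step, the rule turns -42.1 kcal/mol into -39.8 kcal/mol (plus 2.3 kcal/mol), where B3LYP-D3(BJ)/def2-TZVP gives -39.5 kcal/mol, a gap of 0.3 kcal/mol, inside the margin.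

How often such an estimate holds was counted on some computed cases of the class; for further cases it may hold less often.

On the same geometries the more reliable ωB97M-V/def2-TZVP gives this step a reaction energy of -49.6 kcal/mol.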